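One reactant, two sets of bond changes. The reactant is `[H]/[N:1]=[C:7](\C)[O:8][CH2:4][CH3:9]`: an imino nitrogen N1 doubly bonded to C7, which bears a methyl group and the oxygen O8, and O8 holds an ethyl group through C4. In both channels the ethyl group leaves O8, and C7 is drawn with a carbonyl oxygen and a singly bonded nitrogen in the product. What differs is what N1 receives.

What does channel 1 change? Written out it is `[H]/[N:1]=[C:7](\C)[O:8][CH2:4][CH3:9]>>[CH2:9]=[CH2:4].C[C:7]([NH2:1])=[O:8]`. N1-H9 forms, H9-C9 breaks and O8-C4 breaks. C4-C9 rises to a double bond, which gives `[CH2:9]=[CH2:4]` beside `C[C:7]([NH2:1])=[O:8]`. The reacting atoms N1, C7, O8, C4, C9 and H9 form a ring of six atoms at the transition state.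

What does channel 2 change? Written out it is `[H]/[N:1]=[C:7](\C)[O:8][CH2:4]C>>C[C:7]([NH:1][CH2:4]C)=[O:8]`. C4-N1 forms and C4-O8 breaks, and the single product is `C[CH2:4][NH:1][C:7](C)=[O:8]`. No hydrogen changes its place here. The reacting atoms N1, C7, O8 and C4 form a ring of four atoms at the transition state.

Three questions are open. How far has each changing bond come at each saddle point? What charge do the reacting atoms bear there? How high is each barrier?

A word on the measures comes before the bonds: the charges are IAO charges and the bond orders are of Wiberg's kind, in the IAO basis, at B3LYP-D3(BJ)/def2-SVP on the data set's geometries.

How far have the three bonds of channel 1 come? For the bond to nitrogen, N1-H9 stands at 44% of its change in bond order at the transition state of channel 1. For the two bonds that break, H9-C9 stands at 50% of its change in bond order, and O8-C4 stands at 51% of its change in bond order. Set side by side, O8-C4 and H9-C9 are about equally far along at the transition state of channel 1.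

Where does the charge sit in the ring of six? The hydrogen and the carbon that gives it up show 0.23 e on H9 at the transition state of channel 1 and -0.47 e on C9. The methylene carbon has -0.06 e on C4. The two heteroatoms bear -0.45 e on O8 and -0.48 e on N1.

How far have the two bonds of channel 2 come? For the new bond, C4-N1 stands at 39% of its change in bond order at the transition state of channel 2; for the breaking one, C4-O8 stands at 61% of its change in bond order. Of the pair, C4-O8 is further along than C4-N1 at the transition state of channel 2.

And the charges in the ring of four? The methylene carbon held between the two heteroatoms has -0.04 e on C4 at the transition state of channel 2. The heteroatoms bear -0.50 e on O8 and -0.52 e on N1.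

Where does each saddle point stand between its two sides? By the bond orders, the transition state is central in both channels.

Now the energies, and their convention: the level is B3LYP-D3/TZVP in the gas phase and the energies are given in electronic energy, unless something else is named; a barrier is counted from the reactant as the data set optimised it on its own. The energies are the RGD1 data set's own, at B3LYP-D3/TZVP; the set assigned each saddle point to its reaction with a trained classifier and reports no path followed from any of them at a DFT level; bond orders and charges are ours, at B3LYP-D3(BJ)/def2-SVP on the data set's geometries.

What does each product side come to? Channel 1 has a reaction energy of 0.8 kcal/mol in electronic energy at B3LYP-D3/TZVP in the gas phase (between the molecules of the two sides, each as the data set optimised it on its own) on channel 1. In the comparison of the two, the reaction energy in electronic energy at B3LYP-D3/TZVP in the gas phase (between the molecules of the two sides, each as the data set optimised it on its own) on channel 2, -19.8 kcal/mol, is lower than that on channel 1, 0.8 kcal/mol.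

How high are the barriers from the common reactant? In the calculation, going from channel 1 to channel 2 raises the barrier in electronic energy at B3LYP-D3/TZVP in the gas phase (above the reactant as the data set optimised it on its own) by 8.0 kcal/mol, from 40.9 kcal/mol to 48.9 kcal/mol.

Which of the two has which? On that count, channel 1 has the lower barrier of the two channels told here.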